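The six-membered ring of `CC(=O)c1ccc([C:2]2=[C:9](Cl)[CH2:5][O:3][C:8](=O)[CH2:7]2)cc1` holds two substituted carbons side by side. C2 bears an aryl ring with an acetyl group on it, C9 bears a chlorine, and these two atoms share the only double bond of the ring. Next to C9 stands C5, a methylene group joined to the ring oxygen O3. Next to C2 stands C7, a second methylene group, joined to the carbonyl carbon C8. O3 and C8 belong to the ester group of the ring, which also holds the exocyclic carbonyl oxygen. The step under discussion is `CC(=O)c1ccc([C:2]2=[C:9](Cl)[CH2:5][O:3][C:8](=O)[CH2:7]2)cc1>>CC(=O)c1ccc([C:2]([C:9](Cl)=[CH2:5])=[CH2:7])cc1.O=[C:8]=[O:3]`. The step drawn here, read from left to right, is a retro-hetero-Diels-Alder loss of carbon dioxide from a 3,6-dihydro-2-pyranone to a diene.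

Two bonds break, namely C5-O3 and C7-C8. C7-C2 and C9-C5 each rise to a double bond, O3-C8 rises to a double bond in the carbon dioxide, and C2-C9 drops to a single bond. The fragments are carbon dioxide and a diene that still carries the chlorine on C9 and the aryl ring on C2.

What should happen to these bonds can be argued from the structures alone. The forecaster reasoned that both bonds would break through one transition state. It expected a single saddle on the way, and so a path of one stage. The forecaster judged that the two bonds would differ in nature and would not break in step. Stretching C5-O3 should put negative charge on O3 and share it with the carbonyl oxygen as a carboxylate-like fragment. Positive charge at C5 should gain from conjugation into the aryl ring; the forecaster also counted on the lone pairs of the chlorine on C9, but mistakenly, since this allylic charge spreads to C2 and not to the middle carbon C9. Stretching C7-C8 would leave an acylium-like carbon and a carbanion at C7, and the forecaster judged that pairing poorer. The forecaster concluded that C5-O3 would change ahead of C7-C8.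

For the energy the forecaster argued that a carbon-oxygen and a carbon-carbon sigma bond would be traded for the second pi bond of carbon dioxide and a diene pi bond. It assumed that the monocyclic ring would offer little release to lower the barrier. It reasoned that the trade would be electronically uphill, and it expected a path that ends above its start. The forecaster inferred a figure for the barrier from the same trade. Such a path should place the transition state past the midpoint, which would make it late.

The calculation allows each of these matters to be followed along the path, from the reactant end onward. What the path has to show is where the energy maximum falls and how the two breaking bonds move relative to each other. Charges are IAO charges and bond orders are Wiberg bond orders in the IAO basis. Energies are given in electronic energy at B3LYP-D3(BJ)/def2-SVP in the gas phase, unless something else is named, and a barrier is counted from the minimum at the reactant end of the path.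

Near the start of the stretch, what are the lengths of the two breaking bonds? 1% into the stretch of the path in which the bonds change, the electronic energy at B3LYP-D3(BJ)/def2-SVP in the gas phase stands at 13.3 kcal/mol above the minimum at the reactant end of the path; C7-C8 is 1.53 Å long (bond order 0.94), C5-O3 is 1.59 Å long (0.86).

Attention then moves to the top of the profile. Where along the stretch does that maximum lie? The transition state lies at 52% of the stretch of the path in which the bonds change.

How high is that saddle point? The climb comes out as a barrier in electronic energy above the minimum at the reactant end of the path at B3LYP-D3(BJ)/def2-SVP in the gas phase that comes to 43.0 kcal/mol. Beside it stands a barrier in electronic energy above the minimum at the reactant end of the path at ωB97M-V/def2-TZVP//B3LYP-D3(BJ)/def2-SVP in the gas phase that comes to 48.2 kcal/mol. The blind forecast of 42.0 kcal/mol for the barrier in electronic energy above the minimum at the reactant end of the path at B3LYP-D3(BJ)/def2-SVP in the gas phase lies 1.0 kcal/mol under the calculated value and counts as a hit.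

Now the shape of the profile as a whole. The blind forecast that the path would run in one stage holds: the path has a single stage. As for the location of the saddle point, the forecast that the transition state would be late does not hold: judged by how far the bond changes have come, the transition state is central.

Do C5-O3 and C7-C8 change together or one after the other? C5-O3 reaches half of its change at 41% of the stretch of the path in which the bonds change; C7-C8 reaches half of its change at 61% of that stretch. At the transition state, C7-C8 is less advanced than C5-O3. The blind forecast that C5-O3 would change before C7-C8 along the path holds: along the path C7-C8 lags behind C5-O3.

The ring atoms at the saddle point show the state of the two breaking bonds. 52% into the stretch of the path in which the bonds change, the electronic energy at B3LYP-D3(BJ)/def2-SVP in the gas phase stands at 43.0 kcal/mol above the minimum at the reactant end of the path; C7-C8 is 1.76 Å long (bond order 0.62), C5-O3 is 2.19 Å long (0.28). The point at 52% of that stretch is not the path's end: its energy stands 44.8 kcal/mol above the minimum at the product end of the path. The step has a reaction energy in electronic energy between the minima at the two ends of the path at B3LYP-D3(BJ)/def2-SVP in the gas phase that comes to -1.8 kcal/mol.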